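Bonds to break in `COC(OC)/C(C)=[C:8]1/[CH2:1][C:5](=O)[O:6]1>>COC(OC)C(C)=[C:8]=[CH2:1].O=[C:5]=[O:6]`: C1-C5 and O6-C8. Note to self: nothing joins two atoms that start apart.

As drawn, from left to right, this step is a loss of carbon dioxide from a 4-alkylidene beta-lactone to an allene.

Reactant first: `COC(OC)/C(C)=[C:8]1/[CH2:1][C:5](=O)[O:6]1` is a four-membered ring of C1, C5, O6 and C8. C1 is a methylene carbon with two hydrogens, sitting between C5 and C8. C5 is a carbonyl carbon, bonded to O6 in the ring and carrying its carbonyl oxygen outside the ring. C8 is bonded to C1 and O6 in the ring, and outside the ring it has a double bond to a carbon bearing a methyl group and a dimethoxymethyl group. C1-C8 rises to a double bond. In the allene `[CH2:1]=[C:8]=C(C)C(OC)OC`, C8 is the central carbon, C1 is the methylene end, and the carbon with the two substituents is the other end. C5-O6 also rises to a double bond. In the carbon dioxide `O=[C:5]=[O:6]`, C5 stands between O6 and the former carbonyl oxygen.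

The structures are the gas-phase ones throughout, and a solvent model is laid on them in single-point calculations; a barrier is counted from the reactant at its lowest located minimum; every barrier here is an electronic energy at B3LYP-D3(BJ)/def2-SVP. The barrier of this step is 47.2 kcal/mol in the gas phase, 45.7 kcal/mol in a conductor-like polarizable continuum model of toluene, and the shift is -1.5 kcal/mol. Taking the 60 counted steps of the class together, the shifts centre on a median of -1.1 kcal/mol, with eight of ten inside -1.9 kcal/mol to -0.2 kcal/mol; this step is one of the counted; it lies within that span. For a further step that belongs to this class, the class's rule gives that step's barrier in the conductor-like model of toluene as the one in the gas phase less 1.1 kcal/mol, the margin being 0.9 kcal/mol (so far does the span reach from its median); such a margin leaves the continuum model's own error aside; with 0.9 kcal/mol of margin on 1.1 kcal/mol, eight cases of ten share the sign of the shift, while its size runs from -1.9 kcal/mol to -0.2 kcal/mol. Carried out on this step, the rule gives 47.2 kcal/mol less 1.1 kcal/mol, that is 46.1 kcal/mol, and the calculation in the conductor-like model of toluene has 45.7 kcal/mol, a distance of 0.4 kcal/mol, inside the margin; with nothing taken off the gap would be 1.5 kcal/mol.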